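`C[C:3](Br)=[CH2:5].FC(F)(F)c1cccc([C:1](=[O:7])[O:10][OH:6])c1`

Notes to self on this one. On the alkene, C3 carries the bromine and a methyl group, and C5 is the bare methylene end of the double bond. On the peracid, C1 is the carbon on the aryl ring, and the trifluoromethyl group stands meta to it. C1 holds the carbonyl oxygen O7 and also O10, O10 is bonded to O6, and O6 carries H6. The reaction as drawn: `C[C:3](Br)=[CH2:5].FC(F)(F)c1cccc([C:1](=[O:7])[O:10][OH:6])c1>>C[C@@:3]1(Br)[CH2:5][O:6]1.FC(F)(F)c1cccc([C:1]([OH:7])=[O:10])c1`. The step drawn here, read from left to right, is an epoxidation of an alkene by a peracid (the Prilezhaev reaction).

Reading the drawing: O6 parts from O10 and ends up bonded to both alkene carbons, so C5-O6 and C3-O6 form while O6-O10 breaks. H6 moves from O6 to O7, so O6-H6 breaks and H6-O7 forms.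

From the structures alone, the forecaster expected all of these changes to happen around a single saddle, with no intermediate. The forecaster reasoned that the bromine on C3 would pull density from the double bond, making attack on the electrophilic oxygen slower than for a simple alkyl-substituted alkene. The forecaster reasoned that the trifluoromethyl group would make the peracid more electrophilic and would partly compensate. It expected a barrier somewhat above that of a plain methyl-substituted alkene. The forecaster expected the oxygen transfer to run ahead of the proton shift, so that C5-O6 would change before O6-H6. The forecaster judged that the transition state would be central, with O6-O10 stretched and the new carbon-oxygen bonds partly made. The path should run in one stage.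

Now the calculation. Here the level is B3LYP-D3(BJ)/def2-SVP in the gas phase, energies are told in electronic energy and a barrier is measured from the complex of the two partners, save where something else is named. The bond orders are of Wiberg's kind, in the IAO basis and the charges are IAO charges. The blind forecast that the path would run in one stage holds: the path has a single stage.

Watch C5-O6 and O6-O10 at this point of the path: 25% into the stretch of the path in which the bonds change, the electronic energy at B3LYP-D3(BJ)/def2-SVP in the gas phase stands at 21.1 kcal/mol above the complex of the two partners; C5-O6 is 2.05 Å long (bond order 0.26), C3-O6 is 2.33 Å long (0.15), H6-O7 is 1.66 Å long (0.13), O6-H6 is 1.01 Å long (0.72), O6-O10 is 1.74 Å long (0.64).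

Where does the transition state lie? 36% of the stretch of the path in which the bonds change lies before the transition state. The blind forecast that the transition state would be central does not hold: the several forming and breaking bonds have made 28% of their change in bond order at the transition state, on average: by that measure (under 40% early, over 60% late) it is early; where it lies on the way, in per cent of the stretch, is another measure.

For the height of the saddle, the calculation gives a barrier of 31.2 kcal/mol at ωB97M-V/def2-TZVP//B3LYP-D3(BJ)/def2-SVP in the gas phase, in electronic energy, above the complex of the two partners. The path's own figure is a barrier of 22.5 kcal/mol at B3LYP-D3(BJ)/def2-SVP in the gas phase, in electronic energy, above the complex of the two partners. The blind forecast of 18.0 kcal/mol for the barrier in electronic energy above the complex of the two partners at B3LYP-D3(BJ)/def2-SVP in the gas phase came out 4.5 kcal/mol too low.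

Do the bonds change together or one after the other? The blind forecast that C5-O6 would change before O6-H6 along the path holds: along the path C5-O6 changes before O6-H6. At C3, along the path C3-O6 lags behind C5-O6. For the pair around H6, along the path H6-O7 and O6-H6 change together.

Now look at O6-H6 and H6-O7 at this next point: 75% into the stretch of the path in which the bonds change, the electronic energy at B3LYP-D3(BJ)/def2-SVP in the gas phase stands at 4.4 kcal/mol above the complex of the two partners; C5-O6 is 1.47 Å long (bond order 0.89), C3-O6 is 1.93 Å long (0.51), H6-O7 is 1.45 Å long (0.32), O6-H6 is 1.14 Å long (0.54), O6-O10 is 2.22 Å long (0.08).

The path goes on beyond the point at 75% of that stretch: the energy there is still 58.5 kcal/mol above the minimum at the product end of the path. The step as a whole comes to a -54.1 kcal/mol reaction energy at B3LYP-D3(BJ)/def2-SVP in the gas phase, in electronic energy, between the minima at the two ends of the path.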